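A: Start with the groups around the ring in `CO[C:8]1=[CH:6][C:9](=O)[C@H:4]1OC(C)=O>>CO/[C:8]([CH:6]=[C:9]=O)=[CH:4]\OC(C)=O`. C8 carries the methoxy group, C4 carries the acetoxy group and one hydrogen, C6 carries one hydrogen, and C9 is the ring carbonyl carbon. C4 is joined to both C8 and C9, and these three carbons with C6 make a four-membered ring.

B: Which bonds change?

A: C9-C4 breaks. C9-C6 rises to a double bond, C8-C4 rises to a double bond, and C6-C8 drops to a single bond.

B: What is the class?

A: As drawn, from left to right, this step is an electrocyclic ring opening of a cyclobutenone to a vinylketene.

B: What would one expect from the structures alone?

A: The forecaster reasoned that opening the four-membered ring would release energy. It argued that the cumulated ketene would cost energy in return. The forecaster expected the methoxy group on C8 to help through conjugation with the new chain. The acetoxy oxygen on C4 should help too by rotating outward. The forecaster concluded that the carbonyl and that oxygen should ease the climb. It expected ring opening and conjugation to outweigh the ketene, which would leave the product mildly below the reactant.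

B: How high is the climb?

A: What follows is electronic energy at ωB97M-V/def2-TZVP on geometries from B3LYP-D3(BJ)/def2-SVP in the gas phase wherever nothing else is named, with each barrier counted from the reactant at its lowest located minimum. The calculation finds a 25.9 kcal/mol barrier in electronic energy above the reactant at its lowest located minimum at ωB97M-V/def2-TZVP//B3LYP-D3(BJ)/def2-SVP in the gas phase. The blind forecast of 26.0 kcal/mol for the barrier in electronic energy above the reactant at its lowest located minimum at ωB97M-V/def2-TZVP//B3LYP-D3(BJ)/def2-SVP in the gas phase lies 0.1 kcal/mol over the calculated value and counts as a hit.

B: What comes beside the bare electronic energy?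

A: Zero-point energy is the vibrational energy that a molecule keeps even at absolute zero. Going from electronic energy to electronic energy with zero-point energy at B3LYP-D3(BJ)/def2-SVP in the gas phase lowers the barrier, counted from the reactant at its lowest located minimum, by 1.8 kcal/mol. The saddle point then stands at a 24.1 kcal/mol barrier in electronic energy with zero-point energy above the reactant at its lowest located minimum at ωB97M-V/def2-TZVP//B3LYP-D3(BJ)/def2-SVP in the gas phase.

B: And enthalpy?

A: That kind of energy gives a 24.2 kcal/mol barrier in enthalpy above the reactant at its lowest located minimum at ωB97M-V/def2-TZVP//B3LYP-D3(BJ)/def2-SVP in the gas phase.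

B: Free energy?

A: Going from electronic energy to free energy (harmonic, 1 atm) at B3LYP-D3(BJ)/def2-SVP in the gas phase lowers the barrier, counted from the reactant at its lowest located minimum, by 1.7 kcal/mol. Next comes a 24.2 kcal/mol barrier in free energy (harmonic, 1 atm) above the reactant at its lowest located minimum at ωB97M-V/def2-TZVP//B3LYP-D3(BJ)/def2-SVP in the gas phase.

B: What of the low modes and the standard state?

A: The low-mode treatment gives a 24.2 kcal/mol barrier in free energy (low modes after Grimme, 1 atm) above the reactant at its lowest located minimum at ωB97M-V/def2-TZVP//B3LYP-D3(BJ)/def2-SVP in the gas phase. The other standard state comes with a 24.2 kcal/mol barrier in free energy (low modes after Grimme, 1 M) above the reactant at its lowest located minimum at ωB97M-V/def2-TZVP//B3LYP-D3(BJ)/def2-SVP in the gas phase.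

B: Where does the step lead?

A: The path ends with a reaction energy of 8.3 kcal/mol in electronic energy between the minima at the two ends of the path at ωB97M-V/def2-TZVP//B3LYP-D3(BJ)/def2-SVP in the gas phase. The same path shows a reaction energy of 5.8 kcal/mol in electronic energy between the minima at the two ends of the path at B3LYP-D3(BJ)/def2-SVP in the gas phase. The two sides show a reaction energy of 7.2 kcal/mol in electronic energy between the separate, relaxed molecules of the two sides at ωB97M-V/def2-TZVP//B3LYP-D3(BJ)/def2-SVP in the gas phase. The blind forecast of -4.0 kcal/mol for the reaction energy in electronic energy between the separate, relaxed molecules of the two sides at ωB97M-V/def2-TZVP//B3LYP-D3(BJ)/def2-SVP in the gas phase lies 11.2 kcal/mol under the calculated value.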